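`Cl[C:4]([CH:3]=[CH2:2])=[CH2:5].O=C1OCC[C:1]1=[CH2:7]`

Let us draw the ring in which the bonds change: C1, C2, C3, C4, C5 and C7, six reacting atoms closed into a ring at the saddle point, in the exo arrangement. On one side we have the diene `Cl[C:4]([CH:3]=[CH2:2])=[CH2:5]`, with chlorine on C4. On the other side we have `O=C1OCC[C:1]1=[CH2:7]`, a lactone whose ring carbon C1 carries the methylene C7 outside the ring. Two new bonds are needed: C2-C1 forms, and C5-C7 forms. Within the diene, C2-C3 drops to a single bond and C4-C5 drops to a single bond, while C3-C4 rises to a double bond. In the other partner, C1-C7 drops to a single bond. What we get is `O=C1OCC[C@@:1]12[CH2:2][CH:3]=[C:4](Cl)[CH2:5][CH2:7]2`, where C1 belongs to both rings and chlorine still sits on C4.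

The saddle point and the minima on both sides were optimised at B3LYP-D3(BJ)/def2-SVP in the gas phase, and each further level is a single point on those structures. Before any energy goes on the board we fix our convention: unless something else is named, an energy here is an electronic energy at B3LYP-D3(BJ)/def2-SVP in the gas phase, and a barrier is counted from the separated molecules.

Now the questions. How high is the barrier at the level of the geometries? By how much does the number differ once we take another level? And which way does each difference go?

We take the shifts one by one, starting with the same basis set. In the calculation, going from B3LYP-D3(BJ)/def2-SVP to B3LYP/def2-SVP//B3LYP-D3(BJ)/def2-SVP, in electronic energy in the gas phase, raises the barrier, counted from the separated molecules, by 10.2 kcal/mol. With the next basis set in our row, going from B3LYP-D3(BJ)/def2-SVP to B3LYP/6-31G(d)//B3LYP-D3(BJ)/def2-SVP, in electronic energy in the gas phase, raises the barrier, counted from the separated molecules, by 9.5 kcal/mol (this shift includes the effect of dropping the dispersion correction). Then, going from B3LYP-D3(BJ)/def2-SVP to B3LYP-D3(BJ)/def2-TZVP//B3LYP-D3(BJ)/def2-SVP, in electronic energy in the gas phase, raises the barrier, counted from the separated molecules, by 3.5 kcal/mol. Turning to the next name on our board, going from B3LYP-D3(BJ)/def2-SVP to PBE0-D3(BJ)/def2-SVP//B3LYP-D3(BJ)/def2-SVP, in electronic energy in the gas phase, lowers the barrier, counted from the separated molecules, by 1.8 kcal/mol. For the remaining one, going from B3LYP-D3(BJ)/def2-SVP to M06-2X/6-311+G(d,p)//B3LYP-D3(BJ)/def2-SVP, in electronic energy in the gas phase, raises the barrier, counted from the separated molecules, by 4.0 kcal/mol.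

With the shifts written down, we put the barriers themselves beside them, and the computed values come in one line: keeping the structures of the saddle point and of the minima on both sides as B3LYP-D3(BJ)/def2-SVP gave them, the barrier in electronic energy above the separated molecules in the gas phase is 10.0 kcal/mol at B3LYP-D3(BJ)/def2-SVP, 19.5 kcal/mol at B3LYP/6-31G(d), 20.3 kcal/mol at B3LYP/def2-SVP, 13.5 kcal/mol at B3LYP-D3(BJ)/def2-TZVP, 14.0 kcal/mol at M06-2X/6-311+G(d,p) and 8.2 kcal/mol at PBE0-D3(BJ)/def2-SVP.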